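Look at the left side of this reaction with me: `CC(=O)OC[C:9]1=[CH:8][C@H:3](C)[S:4](=O)(=O)[CH2:6]1>>CC(=O)OC[C:9](/[CH:8]=[CH:3]/C)=[CH2:6].O=[S:4]=O`. The ring has five atoms: C3, S4, C6, C9 and C8. What sits on the atoms that react? S4 carries two doubly bonded oxygens and is bonded to C3 and C6. C3 carries a methyl group and a hydrogen, and it is a stereocentre. C6 is a ring methylene. C8 bears one hydrogen and is joined by a double bond to C9, and C9 carries the acetoxymethyl group, a methylene linked through oxygen to an acetyl group.

Now you turn to the right side. What has to change? Two bonds break, C3-S4 and C6-S4, and S4 leaves with its two oxygens. C3-C8 rises to a double bond, C9-C6 rises to a double bond, and C8-C9 drops to a single bond. The step drawn here, read from left to right, is a cheletropic loss of sulfur dioxide from a 3-sulfolene to a diene.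

The saddle point and the minima on both sides were optimised at B3LYP-D3(BJ)/def2-SVP. Every other level in this case is a single-point energy on those optimised structures. That leaves you two open questions. How high is the barrier at each level? And how far does each level stand from the geometry's own level? What follows is electronic energy at B3LYP-D3(BJ)/def2-SVP in the gas phase wherever nothing else is named, with each barrier counted from the reactant at its lowest located minimum.

So what does the level of the optimisation itself give? The calculation arrives at a barrier of 16.2 kcal/mol in electronic energy above the reactant at its lowest located minimum at B3LYP-D3(BJ)/def2-SVP in the gas phase. And the other levels? Here you meet a barrier of 24.9 kcal/mol in electronic energy above the reactant at its lowest located minimum at M06-2X/6-311+G(d,p)//B3LYP-D3(BJ)/def2-SVP in the gas phase. Next stands a barrier of 29.8 kcal/mol in electronic energy above the reactant at its lowest located minimum at PBE0-D3(BJ)/def2-TZVP//B3LYP-D3(BJ)/def2-SVP in the gas phase. Then comes a barrier of 31.4 kcal/mol in electronic energy above the reactant at its lowest located minimum at ωB97X-D/def2-TZVP//B3LYP-D3(BJ)/def2-SVP in the gas phase.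

Now the two sides of the step: the ring on the left, the diene and sulfur dioxide on the right. What separates them in energy? You start from a reaction energy of 8.8 kcal/mol in electronic energy between the separate, relaxed molecules of the two sides at B3LYP-D3(BJ)/def2-SVP in the gas phase. Beside it stands a reaction energy of 14.4 kcal/mol in electronic energy between the separate, relaxed molecules of the two sides at M06-2X/6-311+G(d,p)//B3LYP-D3(BJ)/def2-SVP in the gas phase. Next you have a reaction energy of 25.0 kcal/mol in electronic energy between the separate, relaxed molecules of the two sides at PBE0-D3(BJ)/def2-TZVP//B3LYP-D3(BJ)/def2-SVP in the gas phase. Then comes a reaction energy of 17.3 kcal/mol in electronic energy between the separate, relaxed molecules of the two sides at ωB97X-D/def2-TZVP//B3LYP-D3(BJ)/def2-SVP in the gas phase.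

Back to the saddle point and the second question, taking the levels in the same order. Going from B3LYP-D3(BJ)/def2-SVP to M06-2X/6-311+G(d,p)//B3LYP-D3(BJ)/def2-SVP, in electronic energy in the gas phase, raises the barrier, counted from the reactant at its lowest located minimum, by 8.7 kcal/mol. For the next level, going from B3LYP-D3(BJ)/def2-SVP to PBE0-D3(BJ)/def2-TZVP//B3LYP-D3(BJ)/def2-SVP, in electronic energy in the gas phase, raises the barrier, counted from the reactant at its lowest located minimum, by 13.6 kcal/mol. And for the remaining one, going from B3LYP-D3(BJ)/def2-SVP to ωB97X-D/def2-TZVP//B3LYP-D3(BJ)/def2-SVP, in electronic energy in the gas phase, raises the barrier, counted from the reactant at its lowest located minimum, by 15.2 kcal/mol.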